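Put yourself where the forecaster stood. It could see the structures, the bonds that change, the level, the medium and what was asked; it could see no number of the calculation. Here is the step as drawn: `c1(ccc(F)cc1)/[N:8]=[CH:4]/CC1C(c2c(cccc2)C(C=1O)=O)=O.[CH:6]1=[C:7]([N:1]2[C@H]([C:5](=O)[OH:2])CCC2)CCCC1>>[C:7]1(=[N+:1]2\CCC[C@H]2[C:5]([O-:2])=O)/[C@H:6](CCCC1)[C@@H:4]([NH:8]c1ccc(F)cc1)CC1C(=O)c2c(cccc2)C(=O)C=1O`. What happens here is an addition of a proline enamine to an imine.

What can you read off these structures yourself? C4 and N8 make up the imine of the substrate, and N8 bears a para-fluorophenyl ring. The cyclohexanone proline enamine brings C6, C7 and the acid group with O2 and H2. The labels tell you that C4-C6 forms, that N8-H2 forms and that H2-O2 breaks. C7-C6 drops to a single bond, N1-C7 turns into a double bond, and C4-N8 becomes single. In the product N1 carries a formal positive charge and O2 a formal negative one.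

What would somebody expect from that alone? The forecaster reasoned that C6 would attack C4 while the acid handed H2 to N8. It argued that protonating the imine would make C4 much more electrophilic. It thought the enamine electron rich, which should help the barrier. The forecaster also expected a penalty for separating charge, and it expected the aryl group on N8 to lower that nitrogen's basicity somewhat. The carboxylate should stay close to the developing iminium, which should pay back part of that penalty. From this balance the forecaster inferred one figure for the barrier.

For C4-C6 the forecaster reasoned that C6 would have to come close before C4 became strongly electrophilic. For N8-H2 it reasoned that the negative charge developing on N8 would strongly attract the proton. It expected H2 to sit nearer N8 than O2, with N8-H2 stretched somewhat beyond a normal bond.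

Now the calculation. The source of the structures and energies is a neural network potential named OrbMol v2. The zero is the complex of the two partners, with gas-phase electronic energy, where nothing else is named.

How high is the step? The computation gives a 16.4 kcal/mol barrier. The blind forecast of 10.0 kcal/mol for the barrier was 6.4 kcal/mol too low. Next comes a reaction energy of 3.1 kcal/mol from one end of the path to the other. The path was followed from one initial conformer.

How close do C4 and C6 come? The optimised structure has C4-C6 measuring 2.20 Å at the saddle. The forecast of 2.05 Å for C4-C6 proved 0.15 Å too short. For comparison, take C4-C6 at 1.59 Å at the product end.

And how far have the bonds changed at the transition state? GFN2-xTB gave the Wiberg bond orders. The new carbon-carbon link shows a bond order of 0.36 for C4-C6 in the transition structure. At the enamine end you find a bond order of 1.38 for C7-C6 and a bond order of 1.35 for N1-C7. The imine and the carboxyl group show a bond order of 1.38 for C4-N8 and a bond order of 1.46 for O2-C5.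

Where is the proton? On the acid side the computation yields H2-O2 at 1.00 Å at the reactant end. Beside it stands H2-O2 at 1.79 Å in the transition structure, with a bond order of 0.06 for H2-O2. On the nitrogen side, compare N8-H2 at 1.02 Å at the product end. Opposite it stands a bond order of 0.84 for N8-H2 in the transition state, with N8-H2 measuring 1.04 Å in the transition structure. The forecast of 1.15 Å for N8-H2 came out 0.11 Å too long. The potential approximates ωB97M-V/def2-TZVPD. To agree with DFT on similar steps, the energy of the saddle point was lowered by three tenths of a kcal/mol.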